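Take the step as drawn and look at what sits on and next to the reacting atoms: `[CH:1]#[N+:4][NH-:6].COC[CH:7]=[CH2:5]>>COC[C@H:7]1[CH:1]=[N:4][NH:6][CH2:5]1`. The step drawn here, read from left to right, is a 1,3-dipolar cycloaddition of a nitrile imine to an alkene.

What do you see on the alkene, `COC[CH:7]=[CH2:5]`? Its double bond runs between C7 and C5. C5 is a bare methylene end, with two hydrogens and no substituent. C7 bears one hydrogen and a methoxymethyl group: a carbon with two hydrogens stands next to C7, and beyond that carbon come the ether oxygen and a methyl group.

And the other partner, `[CH:1]#[N+:4][NH-:6]`? It is a chain of three heavy atoms, C1, N4 and N6, and it carries nothing but hydrogen. C1 bears one hydrogen and is triply bonded to N4. N4 bears no hydrogen and a formal positive charge. N6 bears one hydrogen and a formal negative charge, and a single bond joins it to N4.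

Which atoms meet? The two ends of the chain go to the two ends of the alkene. C1 bonds to C7, the carbon with the substituent, and N6 bonds to C5, the methylene end. Two bonds form, C1-C7 and N6-C5. What happens to the multiple bonds you started with? C7-C5 drops to a single bond, and C1-N4 drops to a double bond.

What is new in the product, `COC[C@H:7]1[CH:1]=[N:4][NH:6][CH2:5]1`? You now have a ring of five atoms, closed by those two new bonds, and it carries no formal charge. C7 is a stereocentre as drawn and keeps the methoxymethyl group, and N6 bears its hydrogen and C5.

Gas phase, electronic energies, barriers from the separated molecules; the geometries come from B3LYP-D3(BJ)/def2-SVP. +2.2 kcal/mol: by so much this step's barrier moves from B3LYP-D3(BJ)/def2-SVP, 3.6 kcal/mol, to B3LYP-D3(BJ)/def2-TZVP, 5.8 kcal/mol. Of its class 173 steps are computed alike: for them that move has a median of +2.6 kcal/mol, and eight of ten lie between +2.1 kcal/mol and +3.9 kcal/mol: this step lies inside that span. For a next step of this class computed alike: add the class's median to the barrier at B3LYP-D3(BJ)/def2-SVP and allow for 1.3 kcal/mol: in eight of ten or more of these steps the sum lay that near the barrier at B3LYP-D3(BJ)/def2-TZVP. On this step itself 3.6 kcal/mol with the median added gives 6.2 kcal/mol, 0.4 kcal/mol from the 5.8 kcal/mol at B3LYP-D3(BJ)/def2-TZVP: within that allowance; without the median added the miss is 2.2 kcal/mol; this step is itself among the 173 steps counted.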